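Notes to self on one step: `C[SiH2:7][CH2:4][C@H:3](c1cccc(Cl)c1)[F:5]>>C[SiH2:7][F:5].Clc1cccc([CH:3]=[CH2:4])c1`.

The forecaster's first thought was that the very strong affinity of silicon for fluorine should drive the step. As drawn, from left to right, this step is a four-centre beta-elimination of a 2-substituted ethylsilane.

Reading the left side of the drawing: C3 carries F5, one hydrogen and the aryl ring, whose chlorine stands meta to C3. C4 is a methylene joining C3 to Si7, and Si7 carries a methyl group and two hydrogens. F5 and Si7 are unbonded on the left, and they sit on neighbouring carbons. Across the arrow, Si7-F5 forms, Si7-C4 breaks, C3-F5 breaks, and C4-C3 gains double-bond character. C3 is drawn as a stereocentre on the left, and on the right it is a vinyl carbon.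

The forecaster reasoned that the carbon-fluorine bond would resist breaking. It expected the electrons of the silicon-carbon bond at C4 to help push the fluorine out. The aryl ring on C3 should also help carry positive character at that carbon, and the meta chlorine should weaken that help slightly. The forecaster reasoned that two hydrogens and only one methyl on silicon would leave it free to accept the fluorine. The forecaster judged that this assistance would only partly offset the cost of the carbon-fluorine bond, and it reasoned its way to a figure for the barrier from that balance.

For the geometry, the forecaster argued that fluorine would be a poor leaving group until silicon engaged it. It expected C3-F5 to be the bond stretched hardest for that reason. The forecaster expected Si7-C4 to stretch less in relative terms. It pictured silicon still partly bound to C4 as it reached for the fluorine. The forecaster pictured both breaking bonds as elongated with neither gone and the carbon-carbon double bond only partly formed, so it judged that the transition state would sit in the middle of the path.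

Now the calculation. For the energies, the level is M06-2X/def2-TZVP//B3LYP-D3(BJ)/def2-SVP in the gas phase, the energies are given in free energy (low modes after Grimme, 1 atm) and a barrier is counted from the reactant at its lowest located minimum, unless something else is named. The climb comes out as a 33.8 kcal/mol barrier at M06-2X/def2-TZVP//B3LYP-D3(BJ)/def2-SVP in the gas phase, in free energy (low modes after Grimme, 1 atm), above the reactant at its lowest located minimum. The blind forecast of 32.0 kcal/mol for the barrier in free energy (low modes after Grimme, 1 atm) above the reactant at its lowest located minimum at M06-2X/def2-TZVP//B3LYP-D3(BJ)/def2-SVP in the gas phase was 1.8 kcal/mol too low, which counts as a hit. Across the whole step, the calculation arrives at a reaction energy of -33.3 kcal/mol at M06-2X/def2-TZVP//B3LYP-D3(BJ)/def2-SVP in the gas phase, in free energy (low modes after Grimme, 1 atm), between the separate, relaxed molecules of the two sides.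

On to the geometry, beginning with the bond that silicon gives up. The path opens with Si7-C4 measuring 1.91 Å at the reactant end of the path, and the transition state has Si7-C4 measuring 2.08 Å at the transition state. The forecast of 2.25 Å for Si7-C4 was 0.17 Å too long. On the fluorine side, the optimised structure starts with C3-F5 measuring 1.39 Å at the reactant end of the path, and the transition state has C3-F5 measuring 1.94 Å at the transition state. The forecast of 2.05 Å for C3-F5 was 0.11 Å too long, which counts as a hit. The new bond appears with Si7-F5 measuring 1.90 Å, and the products have Si7-F5 measuring 1.63 Å at the product end of the path.

Electrons next, and here the charges are IAO charges and the bond orders are of Wiberg's kind, in the IAO basis, at B3LYP-D3(BJ)/def2-SVP. The fluorine starts as F5 with a charge of -0.33 e at the reactant end of the path, and the transition state has F5 with a charge of -0.53 e at the transition state. Its new partner starts as Si7 with a charge of 0.78 e at the reactant end of the path, and the transition state has Si7 with a charge of 0.94 e at the transition state.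

How far has each bond come? The transition state carries Si7-F5 with a bond order of 0.33, Si7-C4 with a bond order of 0.56 and C3-F5 with a bond order of 0.28. The link between the two carbons appears as C4-C3 with a bond order of 1.29. The bond order of C3-F5 at the transition state, 0.28, is smaller than that of Si7-C4, 0.56. In terms of progress, Si7-F5 stands at 48% of its change in bond order at the transition state. Si7-C4 stands at 38% of its change in bond order, and C3-F5 stands at 67% of its change in bond order. C3-F5 is further along than Si7-C4 at the transition state, and along the path C3-F5 changes before Si7-C4. On average the three forming and breaking bonds stand at 51% of their change in bond order at the transition state. The blind forecast that the transition state would be central holds: this is a central transition state.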